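How much of this azide and alkene reaction can be worked out from the structures alone, and how close does that reasoning come to the calculation?

Let us begin with what the forecaster could see. It had the structures, the bonds that change, the level, the medium and the question asked. It could see no number from the calculation. The reaction as drawn is `COC(=O)[N:8]=[N+:3]=[N-:7].N#CC[CH:1]=[CH2:5]>>COC(=O)[N:8]1[N:3]=[N:7][CH2:5][C@@H:1]1CC#N`. The step drawn here, read from left to right, is a 1,3-dipolar cycloaddition of an azide to an alkene. Partner A is `COC(=O)[N:8]=[N+:3]=[N-:7]`, which bears N3, N7 and N8, and partner B is `[CH2:5]=[CH:1]CC#N`, which bears C1 and C5.

Read the drawing atom by atom. N8 carries the ester group and stands at one end of the azide chain N8, N3, N7. C1 is the alkene carbon that carries the cyanomethyl group, and C5 is the methylene end of the double bond. Two bonds form, N8-C1 and N7-C5, and the product holds a five-membered ring of N8, N3, N7, C5 and C1.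

The forecaster reasoned that the ester group on N8 would make the azide the electrophilic partner. It reasoned that the alkene would behave as an ordinary unactivated partner. The forecaster pictured the filled pi orbital of the alkene feeding the empty pi orbital of the azide. The forecaster assumed that the large lobes of these orbitals would lie on N7 and C5. It expected the two contacts to differ, with N7-C5 the shorter and N8-C1 the longer. The forecaster judged that neither partner had strong activation; it inferred a figure for the barrier from that. Both new bonds would still be long at the saddle point, and the pi systems would be clearly distorted. The forecaster concluded from this that the transition state would sit centrally on the path.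

Now we can turn to the calculation. The path has a single stage, and its saddle point carries a single imaginary frequency of 357i cm-1.

What does it cost to reach that point? What follows is electronic energy at ωB97M-V/def2-TZVP on geometries from B3LYP-D3(BJ)/def2-SVP in the gas phase, with each barrier counted from the complex of the two partners, wherever nothing else is named. Two bills come in, one for bending each partner into its saddle-point shape, and against them stands the attraction between the bent partners. The 24.8 kcal/mol of electronic energy to distort partner A, the 7.2 kcal/mol of electronic energy to distort partner B and the electronic interaction energy of -20.3 kcal/mol between them add up to the barrier of 11.7 kcal/mol in electronic energy above the separated molecules at B3LYP-D3(BJ)/def2-SVP in the gas phase. The barrier itself comes out as a 24.7 kcal/mol barrier at ωB97M-V/def2-TZVP//B3LYP-D3(BJ)/def2-SVP in the gas phase, in electronic energy, above the complex of the two partners. The blind forecast of 23.0 kcal/mol for the barrier in electronic energy above the complex of the two partners at ωB97M-V/def2-TZVP//B3LYP-D3(BJ)/def2-SVP in the gas phase proved 1.7 kcal/mol too low, which counts as a hit. For the step as a whole, the calculation reports a -26.4 kcal/mol reaction energy at ωB97M-V/def2-TZVP//B3LYP-D3(BJ)/def2-SVP in the gas phase, in electronic energy, between the minima at the two ends of the path.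

Next comes the geometry, one forming bond at a time. The optimised structure has N8-C1 measuring 2.16 Å at the transition state. On that contact, the forecast of 2.35 Å for N8-C1 proved 0.19 Å too long. At the terminal nitrogen, the saddle point has N7-C5 measuring 2.12 Å. The forecast of 2.15 Å for N7-C5 proved 0.03 Å too long, which counts as a hit. For scale, the path ends with N8-C1 measuring 1.47 Å at the product end of the path and N7-C5 measuring 1.48 Å.

How far have the bonds travelled at the saddle point? The bond orders are of Wiberg's kind, in the IAO basis and the charges are IAO charges, at B3LYP-D3(BJ)/def2-SVP. The two new contacts stand at a bond order of 0.30 for N8-C1 at the transition state and a bond order of 0.38 for N7-C5. Inside the partners, the calculation finds a bond order of 1.34 for N8-N3, a bond order of 2.15 for N3-N7 and a bond order of 1.55 for C1-C5. N8-C1 has covered 31% of the way to its product bond order, and N7-C5 has covered 38% of the way to its product bond order. The two forming bonds have made 35% of their change in bond order on average. As for the look of the transition state, the blind forecast that the transition state would be central does not hold: the transition state is early.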